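`C[C:2]([CH:4]=[CH2:8])=[CH2:5].c1csc([CH:6]=[O:7])c1>>C[C:2]1=[CH:4][CH2:8][C@H:6](c2cccs2)[O:7][CH2:5]1`

`F[C:2]([CH:4]=[CH2:8])=[CH2:5].c1csc([CH:6]=[O:7])c1>>F[C:2]1=[CH:4][CH2:8][C@H:6](c2cccs2)[O:7][CH2:5]1`

The two reactions drawn here belong to one class: read from left to right, each is a hetero-Diels-Alder reaction of a diene with a heterodienophile.

The two structures differ at one position: the methyl member carries a methyl group on C2 of the diene, and the fluoro member carries a fluorine atom on that same carbon. Each diene is a butadiene chain running C5, C2, C4, C8, with double bonds C2-C5 and C8-C4 and with methylene carbons at C5 and C8. The partner in both members is one aldehyde: a thiophene bearing a formyl group on the ring carbon next to sulfur, with C6 as the carbonyl carbon and O7 as its oxygen. C8-C6 and C5-O7 form as the two new bonds. No bond breaks entirely. C8-C4, C2-C5 and C6-O7 each drop to a single bond, and C4-C2 rises to a double bond. The changed group sits on C2, an atom that gains no new bond partner and stands directly next to C5, which gains the bond to O7. Each product is a six-membered ring of C2, C4, C8, C6, O7 and C5, a dihydropyran with its double bond at C4-C2. In both products the thienyl group stands on the stereocentre C6; the methyl member's product keeps its methyl group on C2, and the fluoro member's product its fluorine atom there.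

Both levels use one set of geometries, optimised at B3LYP-D3(BJ)/def2-SVP; which barrier is the lower is said only for gaps over 1.0 kcal/mol; the kind of energy and the medium stay the same throughout: electronic energy, in the gas phase; for either member a barrier is the height above the separated molecules. At B3LYP-D3(BJ)/def2-SVP, the methyl member has a barrier of 22.7 kcal/mol and the fluoro member one of 25.5 kcal/mol; the gap is 2.8 kcal/mol, and the lower barrier is the methyl member's. The barriers at ωB97M-V/def2-TZVP are 28.4 kcal/mol for the methyl member and 30.9 kcal/mol for the fluoro member: the methyl member has the lower barrier, by 2.5 kcal/mol. From B3LYP-D3(BJ)/def2-SVP to ωB97M-V/def2-TZVP the methyl member's barrier moves by +5.7 kcal/mol and the fluoro member's by +5.4 kcal/mol: the gap (the fluoro member's barrier less the methyl member's) goes from +2.8 kcal/mol to +2.5 kcal/mol and so moves by 0.3 kcal/mol. With 509 pairs of 516 reactions of this class counted, 5.1 kcal/mol is the median size of a barrier's move and 0.5 kcal/mol that of a gap's; eight of ten gaps move by 0.9 kcal/mol or less; counted over the 357 pairs whose gap is called at B3LYP-D3(BJ)/def2-SVP: the same order at ωB97M-V/def2-TZVP in 331, the other order in 1, too close to call in 25; this pair is one of those counted. For a further pair of this class, carry the gap over from B3LYP-D3(BJ)/def2-SVP to ωB97M-V/def2-TZVP unchanged and allow 0.9 kcal/mol, which covers eight cases of ten; the barriers themselves move at least twice as far: 5.1 kcal/mol in the median against 0.5 kcal/mol; how true either level is lies outside these numbers. This pair's gap moves by 0.3 kcal/mol, within the allowance of 0.9 kcal/mol; the order of the two holds, with the methyl member the lower at B3LYP-D3(BJ)/def2-SVP as at ωB97M-V/def2-TZVP.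

How often such an estimate holds was counted on some computed cases of the class; for further cases it may hold less often.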